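The bonds at issue in `O=C[C:4]#[C:8][CH2:5][O:6][CH:2]=[CH2:1]>>O=C[C:4]([CH2:1][CH:2]=[O:6])=[C:8]=[CH2:5]` are C1-C4 and O6-C5. C1-C4 forms. O6-C5 breaks. As drawn, from left to right, this step is a propargyl Claisen-type [3,3]-sigmatropic rearrangement to an allene.

As a synthetic chemist, I read the reactant as an open chain with three working parts. At one end stands a vinyl ether: O6 is joined to C2, a carbon with one hydrogen, and C2 is doubly bonded to C1, a terminal methylene with two hydrogens. O6 also holds C5, a methylene carbon with two hydrogens. C5 is joined to C8, which carries no hydrogen and is triply bonded to C4. C4 carries no hydrogen either; its one substituent is a formyl group, and that aldehyde stands unchanged on both sides of the arrow. The chain of reacting atoms therefore runs C1, C2, O6, C5, C8, C4, and the new bond joins the two ends of that run. At the saddle point these reacting atoms form a ring of six atoms.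

Along with the two main changes, C2-O6 rises to a double bond and C1-C2 drops to a single bond. At the other side of the oxygen, C5-C8 rises to a double bond, and C8-C4 goes from a triple bond to a double bond. The product has a new aldehyde at C2, tied through the C1 methylene to C4. C4 now bears that chain and the original formyl group, and C4, C8 and C5 make up the allene, with C5 as its terminal methylene.

Gas phase, electronic energies, barriers from the reactant at its lowest located minimum; the geometries come from B3LYP-D3(BJ)/def2-SVP. At B3LYP/def2-SVP this step's barrier is 24.2 kcal/mol, at B3LYP-D3(BJ)/def2-SVP 21.9 kcal/mol: a move by -2.3 kcal/mol. Of its class 112 steps are computed alike: for them that move has a median of -2.3 kcal/mol, and eight of ten lie between -3.9 kcal/mol and -1.1 kcal/mol: this step lies inside that span. The barrier at B3LYP/def2-SVP with the class's median added came within 1.6 kcal/mol of the barrier at B3LYP-D3(BJ)/def2-SVP in eight of ten or more of these steps: allow for as much on a next step of the class. On this step itself 24.2 kcal/mol with the median added gives 21.9 kcal/mol, 0.0 kcal/mol from the 21.9 kcal/mol at B3LYP-D3(BJ)/def2-SVP: within that allowance; taken as it is, the barrier at B3LYP/def2-SVP misses that at B3LYP-D3(BJ)/def2-SVP by 2.3 kcal/mol; this step is one of the 112 steps counted.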